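In `O/[N:2]=[O+:6]/[CH2-:8]` the nitrogen N2 bears a hydroxyl group and is drawn with a double bond to O6. O6 has a formal positive charge, and its other neighbour, the methylene carbon C8, has a formal negative charge. The second molecule, `C#[CH:1]`, is a carbon-carbon triple bond with a hydrogen at each end; C1 is one of these carbons and H1 is the hydrogen on it.

What has to change to reach `C#[C:1][N:2](O)[O:6][CH3:8]`? C1-H1 breaks, C8-H1 forms and turns the methylene end into a methyl group, and N2-C1 forms and puts the ethynyl group on nitrogen. N2 then has three single bonds: to C1, to its hydroxyl oxygen and to O6.

Where do the structures come from? The saddle point and the minima on both sides of it were optimised at B3LYP-D3(BJ)/def2-SVP, and each other level named below is a single point on those structures.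

How is the energy counted? The convention is this: what follows is electronic energy at B3LYP-D3(BJ)/def2-SVP in the gas phase wherever nothing else is named, with each barrier counted from the separated molecules.

How high is the saddle point at the level that found the structures? The calculation gives an 11.8 kcal/mol barrier in electronic energy above the separated molecules at B3LYP-D3(BJ)/def2-SVP in the gas phase.

What comes out for the same step once the dispersion term is left off? The single points yield a 15.1 kcal/mol barrier in electronic energy above the separated molecules at B3LYP/def2-SVP//B3LYP-D3(BJ)/def2-SVP in the gas phase.

And with the other functional and basis set? Here the result is a 15.2 kcal/mol barrier in electronic energy above the separated molecules at ωB97M-V/def2-TZVP//B3LYP-D3(BJ)/def2-SVP in the gas phase.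

How do these stand against the geometry's own level? For the one, going from B3LYP-D3(BJ)/def2-SVP to B3LYP/def2-SVP//B3LYP-D3(BJ)/def2-SVP, in electronic energy in the gas phase, raises the barrier, counted from the separated molecules, by 3.3 kcal/mol.

For the other, going from B3LYP-D3(BJ)/def2-SVP to ωB97M-V/def2-TZVP//B3LYP-D3(BJ)/def2-SVP, in electronic energy in the gas phase, raises the barrier, counted from the separated molecules, by 3.4 kcal/mol.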